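What can be read from the drawing alone? `CN(C)C(=O)[CH:3]=[N+:8]=[N-:6].COC[C:5]#[N:4]>>COC[C:5]1=[N:4][N:6]=[N:8][C@@H:3]1C(=O)N(C)C` C3 carries one hydrogen and the dimethylamide group, and it is doubly bonded to N8, which bears the formal positive charge; N6, at the end of that chain, bears the formal negative charge. In the second molecule C5 carries a methoxymethyl group and is triply bonded to N4. As drawn, from left to right, this step is a 1,3-dipolar cycloaddition of a diazo compound to a nitrile. Two bonds form, C3-C5 and N6-N4, while C3-N8 drops to a single bond and C5-N4 to a double bond. The product holds a ring of five atoms. The dimethylamide group stays on C3 and the methoxymethyl group on C5.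

None of that gives a height. A careful reader asks what "the barrier" of this saddle point refers to. Above which starting point is it counted? Does the number stay put when the level changes on the same geometries? What does a continuum medium around those geometries do to it?

The terms come first: energies are given in electronic energy at ωB97M-V/def2-TZVP//B3LYP-D3(BJ)/def2-SVP in the gas phase, unless something else is named, and a barrier is counted from the separated molecules. How high, then, is the saddle point? This step has a 24.0 kcal/mol barrier in electronic energy above the separated molecules at ωB97M-V/def2-TZVP//B3LYP-D3(BJ)/def2-SVP in the gas phase.

That figure takes the separated molecules as its zero. The two molecules also form a complex, a minimum at the reactant end of the path, and that minimum is a starting point of its own. What does the count from there come to? Here the calculation arrives at a 29.0 kcal/mol barrier in electronic energy above the complex of the two partners at ωB97M-V/def2-TZVP//B3LYP-D3(BJ)/def2-SVP in the gas phase.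

And at the level of the geometries themselves, how far apart do the two zeros lie? Counted from the complex of the two partners the barrier in electronic energy at B3LYP-D3(BJ)/def2-SVP in the gas phase is 8.8 kcal/mol higher than counted from the separated molecules. Keep basis-set superposition in mind: with a double-zeta basis, partners that sit close use each other's basis functions, so the complex and the saddle point both come out a few kcal/mol too low relative to the separated molecules.

Next question: with the structures held fixed, what does the choice of level do to the count from the separated molecules? The barrier in electronic energy above the separated molecules in the gas phase, always with the saddle point and the minima on both sides as optimised at B3LYP-D3(BJ)/def2-SVP, comes to 18.5 kcal/mol at B3LYP-D3(BJ)/def2-SVP, 22.4 kcal/mol at B3LYP-D3(BJ)/def2-TZVP, 23.8 kcal/mol at M06-2X/6-311+G(d,p), 17.4 kcal/mol at PBE0-D3(BJ)/def2-SVP and 24.0 kcal/mol at ωB97M-V/def2-TZVP. Each of these can be held against the level on which the geometries were optimised. Take the shifts one by one, sign included. First, set against B3LYP-D3(BJ)/def2-SVP, B3LYP-D3(BJ)/def2-TZVP//B3LYP-D3(BJ)/def2-SVP raises the barrier, counted from the separated molecules, by 3.9 kcal/mol, both in electronic energy in the gas phase. Next, set against B3LYP-D3(BJ)/def2-SVP, M06-2X/6-311+G(d,p)//B3LYP-D3(BJ)/def2-SVP raises the barrier, counted from the separated molecules, by 5.3 kcal/mol, both in electronic energy in the gas phase. Then, set against B3LYP-D3(BJ)/def2-SVP, PBE0-D3(BJ)/def2-SVP//B3LYP-D3(BJ)/def2-SVP lowers the barrier, counted from the separated molecules, by 1.1 kcal/mol, both in electronic energy in the gas phase.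

One setting remains to be tested: the surrounding medium, added at the level of the geometries. Two continuum models stand for each of two solvents. For the first solvent, going from the gas phase to a conductor-like polarizable continuum model of acetonitrile at B3LYP-D3(BJ)/def2-SVP, in electronic energy, raises the barrier, counted from the separated molecules, by 2.2 kcal/mol, and going from the gas phase to the SMD (solvation model based on density) continuum model of acetonitrile at B3LYP-D3(BJ)/def2-SVP, in electronic energy, raises the barrier, counted from the separated molecules, by 1.3 kcal/mol. For the second, going from the gas phase to a conductor-like polarizable continuum model of toluene at B3LYP-D3(BJ)/def2-SVP, in electronic energy, raises the barrier, counted from the separated molecules, by 1.1 kcal/mol, and going from the gas phase to the SMD (solvation model based on density) continuum model of toluene at B3LYP-D3(BJ)/def2-SVP, in electronic energy, moves the barrier, counted from the separated molecules, by 0.8 kcal/mol, which counts as about the same.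

All of this concerns the climb. Where does the step lead once the ring is closed? The step has a -3.2 kcal/mol reaction energy in electronic energy between the minima at the two ends of the path at ωB97M-V/def2-TZVP//B3LYP-D3(BJ)/def2-SVP in the gas phase. The path shows a 2.6 kcal/mol reaction energy in electronic energy between the minima at the two ends of the path at B3LYP-D3(BJ)/def2-SVP in the gas phase.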